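Start with the groups in `C[CH2:7][CH2:6][OH:4].N/[N:8]=[CH:9]\O>>[O:4]=[CH2:6].C[CH2:7][CH:9](O)[NH:8]N`. The alcohol is `C[CH2:7][CH2:6][OH:4]`: its hydroxyl oxygen O4 carries H4 and is bonded to the methylene carbon C6. Next to C6 stands another methylene carbon, C7, which carries the terminal methyl group. The partner, `N/[N:8]=[CH:9]\O`, is a short open chain. C9 bears a hydroxyl group and one hydrogen and is double-bonded to N8, and N8 bears an amino group. Both molecules are neutral. What is called its class here: steps of two public data sets, computed anew, whose bonds form, break and change in order between the same elements and in the same pattern as this one's.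

Now the step itself. Two bonds form and two break, and the changes pair up by atom. At the hydrogen, O4-H4 breaks and H4-N8 forms. At the carbon, C6-C7 breaks and C7-C9 forms, and C7 keeps its methyl group as an ethyl group. C6-O4 rises to a double bond, and C9-N8 drops to a single bond. At the saddle point the reacting atoms form a ring of six atoms: C6, O4, H4, N8, C9 and C7. The methyl group on C7, the hydroxyl group on C9 and the amino group on N8 stand outside that ring, and their own bonds stay as drawn.

The three carbons of the alcohol end up split into one and two. C6 leaves with O4 as formaldehyde, `[CH2:6]=[O:4]`, still carrying its two hydrogens. The two-carbon ethyl group ends up on C9 in `C[CH2:7][CH:9](O)[NH:8]N`, a new three-carbon chain. There C9 bears the ethyl group, the hydroxyl group, one hydrogen and N8, and N8 bears the former H4 and the amino group.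

Counted from the separated molecules: electronic energies, gas phase, geometries from B3LYP-D3(BJ)/def2-SVP throughout. -6.8 kcal/mol: by so much this step's barrier moves from B3LYP/def2-SVP, 74.7 kcal/mol, to B3LYP-D3(BJ)/def2-SVP, 67.9 kcal/mol. Among the 130 steps of its class computed alike the median move is -6.7 kcal/mol; between -8.1 kcal/mol and -5.5 kcal/mol lie eight of ten: this step lies inside that span. A next step of this class computed alike: its barrier at B3LYP/def2-SVP plus the class's median, give or take 1.4 kcal/mol, is what to expect at B3LYP-D3(BJ)/def2-SVP: it held in eight of ten or more of these steps. On this step itself 74.7 kcal/mol with the median added gives 68.0 kcal/mol, 0.1 kcal/mol from the 67.9 kcal/mol at B3LYP-D3(BJ)/def2-SVP: within that allowance; with nothing added the two barriers lie 6.8 kcal/mol apart; this step is one of the 130 steps counted.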